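`CN(C)[C:2]1=[N:4][C:7]1(C)[CH2:9]C`

C9-C2 has to be made and C7-C9 has to be broken in this reaction: `CN(C)[C:2]1=[N:4][C:7]1(C)[CH2:9]C>>CN(C)[C:2]1([CH2:9]C)[N:4]=[C:7]1C`. By its class are meant the steps of two public data sets, computed anew, that share its pattern of bonds formed, broken and changed in order between the same elements.

Reactant to begin with. It is an azirine: a three-membered ring of two carbons and one nitrogen, with a double bond inside the ring. The ring atoms are C2, N4 and C7. C2 and N4 are joined by the double bond, and C7 closes the ring through single bonds to both of them. C2 carries one substituent, a dimethylamino group, attached through the amine nitrogen. That nitrogen stands outside the ring, has two methyl groups on it and carries no label; none of its bonds is among those that change. C7 carries two substituents, a methyl group and an ethyl group, and no hydrogen sits on any ring atom. The ethyl group is tied to the ring through its methylene carbon, C9, and the terminal methyl stays on C9 on both sides of the arrow. The molecule is neutral, with no formal charges as drawn.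

Now the changes. C9 is the atom that swaps its partner: C7-C9 breaks and C9-C2 forms, so the ethyl group passes from one ring carbon to the other. Then C2-N4 drops to a single bond and C7-N4 rises to a double bond. The ring bond between the two carbons is drawn single on both sides. The product is an isomer of the reactant and again an azirine, now with its double bond between N4 and C7. C2 bears the dimethylamino group and the ethyl group, and C7 bears the methyl group alone.

Electronic energies in the gas phase, barriers from the minimum at the reactant end of the path; both levels on geometries from B3LYP-D3(BJ)/def2-SVP. Between B3LYP/def2-SVP and B3LYP-D3(BJ)/def2-SVP this step's barrier moves by -1.5 kcal/mol: from 82.1 kcal/mol to 80.6 kcal/mol. The class's own record, 135 steps computed alike: a median move of -0.6 kcal/mol, eight of ten from -1.4 kcal/mol to +0.3 kcal/mol: this step lies under the lower end of that span. For a next step of this class computed alike: add the class's median to the barrier at B3LYP/def2-SVP and allow for 0.9 kcal/mol: in eight of ten or more of these steps the sum lay that near the barrier at B3LYP-D3(BJ)/def2-SVP. For this step the sum is 81.5 kcal/mol and the barrier at B3LYP-D3(BJ)/def2-SVP 80.6 kcal/mol: 0.9 kcal/mol apart, within the allowance; the allowance is the longer of the span's two sides, so a step beyond the span's nearer end can still lie within the allowance; taken as it is, the barrier at B3LYP/def2-SVP misses that at B3LYP-D3(BJ)/def2-SVP by 1.5 kcal/mol; this step is one of the 135 steps counted.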